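The question is how high the barrier of the step `COC(=O)[C@:6]12[C@@](C)(C=O)C[C@H:3]([CH:7]=[CH:8]1)[O:5][C:2]2=O>>COC(=O)[C:6]1=[CH:8][CH:7]=[CH:3]C[C@]1(C)C=O.O=[C:2]=[O:5]` stands, how long the two breaking bonds are at the transition state, and where that transition state lies between the two ends of the path.

The forecaster thought that the bridging lactone would leave as carbon dioxide in one concerted event and that the six-membered ring would be left as a conjugated diene.

The step drawn here, read from left to right, is a retro-Diels-Alder loss of carbon dioxide from the bicyclic adduct of a 2-pyrone and an alkene.

The drawing gives the atoms to follow. C2 is the lactone carbonyl carbon, bonded to C6 and to O5, and O5 is bonded in turn to C3. C6 is a quaternary carbon that bears the ester group, and the double bond between C7 and C8 links C3 to C6. The carbocyclic ring closes through a methylene carbon and the quaternary carbon that bears the methyl and formyl groups. As drawn, C6-C2 and C3-O5 break. C6-C8 and C7-C3 each rise to a double bond, C8-C7 drops to a single bond, and O5-C2 rises to a double bond as C2 and its two oxygens leave as carbon dioxide.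

The stability of the departing gas and the new conjugation should give the step a strong pull. Against that, two bonds would have to stretch and the rigid bicycle would have to open. The forecaster reasoned that these costs would fix the height of the barrier. The forecaster argued that the ester group on C6 would stabilise developing charge or radical character there. It expected C6-C2 to lead the cleavage. The polar bond C3-O5 was expected to break more reluctantly and to stay the shorter of the two at the saddle point. The forecaster judged that the transition state would lie midway between reactant and products, with bond breaking expected to run ahead of the formation of the diene.

Now the calculation. Energies are given in free energy (low modes after Grimme, 1 atm) at ωB97M-V/def2-TZVP//B3LYP-D3(BJ)/def2-SVP in the gas phase, unless something else is named, and a barrier is counted from the minimum at the reactant end of the path. The step as a whole has a -18.2 kcal/mol reaction energy in free energy (low modes after Grimme, 1 atm) between the minima at the two ends of the path at ωB97M-V/def2-TZVP//B3LYP-D3(BJ)/def2-SVP in the gas phase. For the climb, the calculation gives a 32.6 kcal/mol barrier in free energy (low modes after Grimme, 1 atm) above the minimum at the reactant end of the path at ωB97M-V/def2-TZVP//B3LYP-D3(BJ)/def2-SVP in the gas phase. The blind forecast of 30.0 kcal/mol for the barrier in free energy (low modes after Grimme, 1 atm) above the minimum at the reactant end of the path at ωB97M-V/def2-TZVP//B3LYP-D3(BJ)/def2-SVP in the gas phase came out 2.6 kcal/mol too low.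

Next comes the geometry, starting with the carbon-carbon bond. The optimised structures have C6-C2 measuring 1.55 Å at the reactant end of the path and C6-C2 measuring 1.89 Å at the transition state. The forecast of 2.25 Å for C6-C2 came out 0.36 Å too long.

The carbon-oxygen bond is the other one to inspect, with C3-O5 measuring 1.45 Å at the reactant end of the path and C3-O5 measuring 2.06 Å at the transition state. The forecast of 2.05 Å for C3-O5 came out 0.01 Å too short, which counts as a hit. But the guess that C3-O5 would stay the shorter of the two bonds did not hold.

What remains is the place of the transition state on the path. Charges are IAO charges and bond orders are Wiberg bond orders in the IAO basis, at B3LYP-D3(BJ)/def2-SVP. The two breaking bonds show a C6-C2 bond order of 0.51 at the transition state and a C3-O5 bond order of 0.32. In the ring, the transition state has a C6-C8 bond order of 1.23, a C7-C3 bond order of 1.36 and a C8-C7 bond order of 1.50. In the departing fragment, the same point has an O5-C2 bond order of 1.52. Along the path the bonds change in one stage. C6-C2 has made 44% of its change in bond order at the transition state, and C3-O5 has made 64% of its change in bond order. The guess that C6-C2 would lead the cleavage, with C3-O5 breaking more reluctantly, did not hold. On average the two breaking bonds stand at 54% of their change in bond order. The blind forecast that the transition state would be central holds: the transition state is central.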